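Two bonds have to break in `C1CCC(C[C@:6]2([Cl:5])[N:8]=[N:2]2)C1>>C1CCC(C[C:6][Cl:5])C1.[N:8]#[N:2]`: C6-N8 and C6-N2. As drawn, from left to right, this step is a loss of dinitrogen from a diazirine to a carbene.

The reactant `[Cl:5][C:6]1(CC2CCCC2)[N:8]=[N:2]1` is built around a three-membered ring of C6, N8 and N2, in which N8 and N2 are joined by a double bond and each of them is bonded to C6. C6 is the one carbon of that ring, and it carries four bonds: one to N8, one to N2, one to the chlorine atom Cl5 and one to a methylene carbon. This methylene carbon links C6 to one carbon of a five-membered ring of carbon atoms, a cyclopentane ring. C6 bears no hydrogen. The product side has no new bond between atoms that were apart in the reactant, and it consists of two separate molecules. One is the carbene `[Cl:5][C:6]CC1CCCC1`, in which C6 is drawn with two bonds, one to Cl5 and one to the methylene carbon, and again with no hydrogen. The other is dinitrogen, `[N:8]#[N:2]`, which consists of N8 and N2 alone, drawn with a triple bond between them.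

Both levels are run on one set of geometries, from B3LYP-D3(BJ)/def2-SVP; the comparison is of electronic energies in the gas phase; by reaction energy is meant the difference between the separate, relaxed molecules of the two sides. From B3LYP-D3(BJ)/def2-SVP to B3LYP-D3(BJ)/def2-TZVP this step's reaction energy goes from 15.2 kcal/mol to 7.7 kcal/mol: the reaction energy shifts by -7.5 kcal/mol. In this class, with 107 steps counted, the median shift is -7.9 kcal/mol, with eight of ten between -8.5 kcal/mol and -7.2 kcal/mol; among those counted, this step lies inside that span. As to a further step of the class, take 7.9 kcal/mol off its reaction energy at B3LYP-D3(BJ)/def2-SVP to estimate the one at B3LYP-D3(BJ)/def2-TZVP; the margin is 0.7 kcal/mol (how far the span above reaches from its median); such a margin covers the move from one level to the other and says nothing of the error left at the second. Applied to this step, the rule turns 15.2 kcal/mol into 7.3 kcal/mol (less 7.9 kcal/mol); the value computed at B3LYP-D3(BJ)/def2-TZVP is 7.7 kcal/mol; the difference, 0.4 kcal/mol, is inside the margin.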